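The forecaster saw only the drawn structures, the bonds that change, the level of theory and the medium; no energy, no distance and no bond order of the calculation was at hand. The step is `C=[C:7]1[NH:8][C@:9]1(C)[O:5]N>>[H]/[N:8]=[C:9](\C)[C:7](=C)[O:5]N`. In the reactant `C=[C:7]1[NH:8][C@:9]1(C)[O:5]N` a ring of three atoms holds C7, N8 and C9. C7 carries an exocyclic methylene group. C9 carries a methyl group and O5, and O5 bears an amino group. In the product `[H]/[N:8]=[C:9](\C)[C:7](=C)[O:5]N` the ring is gone. C7-N8 breaks and C9-O5 breaks, while C7-O5 forms, and C9-N8 rises to a double bond. The reacting atoms C7, N8, C9 and O5 make up a ring of four atoms at the transition state.

The forecaster pictured the step as a ring opening joined to a shift of the aminooxy group from one carbon to its neighbour. It reasoned that the loss of the small ring and the new carbon-nitrogen double bond should release much energy. The forecaster argued that this release should spare the transition state a large geometric change. Against that, the forecaster thought that moving an electronegative oxygen between two carbons while a ring bond at the receiving carbon is being severed should be costly. It reasoned that the partial charges expected on N8 and on the migrating oxygen would find no stabilising surroundings in the gas phase. The forecaster assumed that the methyl group and the developing conjugation would help somewhat. From this balance the forecaster inferred a barrier that would be neither small nor extreme. For the geometry, the forecaster expected the ring bond to be stretched without being severed. The new bond to oxygen was expected to be about equally advanced, and the forecaster pictured the oxygen bridging the two carbons. From these two lengths the forecaster judged that the transition state would be central.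

The geometry of the saddle point comes next. The calculation places C7-N8 at 1.93 Å and C9-O5 at 2.04 Å and C7-O5 at 2.26 Å at the transition state. Between the two bonds of the oxygen, C7-O5 at the transition state, 2.26 Å, is longer than C9-O5, 2.04 Å. For the electronic side, the bond orders are of Wiberg's kind, in the IAO basis and the charges are IAO charges, at B3LYP-D3(BJ)/def2-SVP on the data set's geometries. The calculation gives a bond order of 0.47 for C7-N8 at the transition state, a bond order of 0.29 for C9-O5 and a bond order of 0.21 for C7-O5. The bond that becomes the imine shows a bond order of 1.42 for C9-N8. On how far each has come: C7-N8 has made 57% of its change in bond order, and C9-O5 has made 72% of its change in bond order. For the new bond, C7-O5 has made 18% of its change in bond order. Over all of them, on average the three forming and breaking bonds stand at 49% of their change in bond order. The charges found by the calculation are N8 with a charge of -0.47 e and O5 with a charge of -0.41 e.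

The energies need a convention: the level is B3LYP-D3/TZVP in the gas phase and the energies are given in electronic energy, unless something else is named; a barrier is counted from the reactant as the data set optimised it on its own. Bond orders and charges are ours, at B3LYP-D3(BJ)/def2-SVP on the geometries of the RGD1 data set; the energies are that set's own, at B3LYP-D3/TZVP; the set assigned the saddle point to this reaction with a trained classifier, and it reports no path followed from it at a DFT level. The data set lists this step in the opposite direction: the side told here as the reactant is the one that it lists as the product, and the barrier told here is counted from the data set's own energies of the saddle point and of that side. For the climb the calculation gives a barrier in electronic energy at B3LYP-D3/TZVP in the gas phase (above the reactant as the data set optimised it on its own) that comes to 63.9 kcal/mol. Between the two sides it gives a -29.7 kcal/mol reaction energy in electronic energy at B3LYP-D3/TZVP in the gas phase (between the molecules of the two sides, each as the data set optimised it on its own). The way back has a reverse barrier of 93.7 kcal/mol in electronic energy at B3LYP-D3/TZVP in the gas phase (above the product as the data set optimised it on its own).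

The verdicts come item by item. On the barrier: the blind forecast of 35.0 kcal/mol for the barrier in electronic energy at B3LYP-D3/TZVP in the gas phase (above the reactant as the data set optimised it on its own) was 28.9 kcal/mol too low. On the breaking ring bond: the blind forecast of 1.95 Å for C7-N8 at the transition state was 0.02 Å too long, which counts as a hit. On the new bond to oxygen: the forecast of 2.00 Å for C7-O5 was 0.26 Å too short. On the position of the saddle point: the blind forecast that the transition state would be central holds: the transition state is central.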